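In `CCS/[CH:9]=[CH:2]/[CH:7]=[CH2:1].CO/[CH:4]=[CH:3]/C#N>>CCS[C@@H:9]1[CH:2]=[CH:7][CH2:1][C@H:4](OC)[C@H:3]1C#N`, the diene carries an ethylsulfanyl group on C9, at one end of its chain of four carbons, while the other end, C1, is a methylene end with no substituent. The inner carbons C2 and C7 bear hydrogen alone. In the second molecule, the two carbons of the double bond carry different groups: C4 holds a methoxy group and C3 a cyano group. The labels of the product pair these ends: C1 with C4 and C9 with C3. The methylene end thus meets the methoxy carbon, and the sulfur-bearing carbon meets the cyano carbon.

As drawn, from left to right, this step is a Diels-Alder reaction.

C1-C4 and C9-C3 are the two new bonds, and a six-membered ring closes. C7-C2 rises to a double bond, while C1-C7, C2-C9 and C4-C3 each drop to a single bond. In the product, the ring carbons C9, C3 and C4 are drawn with defined configuration, and C3 stands between the carbons that bear the ethylsulfanyl and methoxy groups.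

The saddle point of this step has its reacting atoms in a ring of six and is the exo one, the reference group being the cyano group. It was optimised, together with the minima on both sides, at B3LYP-D3(BJ)/def2-SVP; every other level in this discussion is a single point on those geometries. Three questions are open. How high is the barrier at each level? What reaction energy does each level assign to the step? And how far does each single-point barrier stand from the barrier at the geometry's own level?

For what follows, energies are given in electronic energy at B3LYP-D3(BJ)/def2-SVP in the gas phase and a barrier is counted from the separated molecules, unless something else is named. As the reference, the calculation yields a barrier of 15.6 kcal/mol at B3LYP-D3(BJ)/def2-SVP in the gas phase, in electronic energy, above the separated molecules. The first single point returns a barrier of 22.3 kcal/mol at M06-2X/def2-TZVP//B3LYP-D3(BJ)/def2-SVP in the gas phase, in electronic energy, above the separated molecules. The second brings a barrier of 19.5 kcal/mol at ωB97X-D/def2-SVP//B3LYP-D3(BJ)/def2-SVP in the gas phase, in electronic energy, above the separated molecules. The third brings a barrier of 23.1 kcal/mol at ωB97X-D/def2-TZVP//B3LYP-D3(BJ)/def2-SVP in the gas phase, in electronic energy, above the separated molecules.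

The same question can be put to the two ends of the step. How much energy separates the product from the two reactants? The reference figure is a -34.7 kcal/mol reaction energy at B3LYP-D3(BJ)/def2-SVP in the gas phase, in electronic energy, between the separate, relaxed molecules of the two sides. The first single point assigns the step a -34.5 kcal/mol reaction energy at M06-2X/def2-TZVP//B3LYP-D3(BJ)/def2-SVP in the gas phase, in electronic energy, between the separate, relaxed molecules of the two sides. From the second comes a -42.2 kcal/mol reaction energy at ωB97X-D/def2-SVP//B3LYP-D3(BJ)/def2-SVP in the gas phase, in electronic energy, between the separate, relaxed molecules of the two sides. From the third comes a -35.1 kcal/mol reaction energy at ωB97X-D/def2-TZVP//B3LYP-D3(BJ)/def2-SVP in the gas phase, in electronic energy, between the separate, relaxed molecules of the two sides.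

That leaves the distance of each barrier from the reference, taken in the same sequence. In the first case, set against B3LYP-D3(BJ)/def2-SVP, M06-2X/def2-TZVP//B3LYP-D3(BJ)/def2-SVP raises the barrier, counted from the separated molecules, by 6.7 kcal/mol; both barriers are in electronic energy in the gas phase. In the second case, set against B3LYP-D3(BJ)/def2-SVP, ωB97X-D/def2-SVP//B3LYP-D3(BJ)/def2-SVP raises the barrier, counted from the separated molecules, by 3.9 kcal/mol; both barriers are in electronic energy in the gas phase. In the third case, set against B3LYP-D3(BJ)/def2-SVP, ωB97X-D/def2-TZVP//B3LYP-D3(BJ)/def2-SVP raises the barrier, counted from the separated molecules, by 7.5 kcal/mol; both barriers are in electronic energy in the gas phase.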